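`c1ccc([N-:7][N+:9]#[CH:5])cc1.CN(C)C(=O)[C:6]#[CH:1]`

Two bonds have to be made, C5-C6 and N7-C1, and nothing has to be broken off either molecule: `c1ccc([N-:7][N+:9]#[CH:5])cc1.CN(C)C(=O)[C:6]#[CH:1]>>CN(C)C(=O)[c:6]1[cH:5][n:9][n:7](-c2ccccc2)[cH:1]1`.

As drawn, from left to right, this step is a 1,3-dipolar cycloaddition of a nitrile imine to an alkyne.

One molecule, `[CH:5]#[N+:9][N-:7]c1ccccc1`, holds a chain of three atoms, C5, N9 and N7, attached to a phenyl ring. N7 bears the phenyl ring and a formal negative charge. N9 stands in the middle of the chain with a formal positive charge, joined to N7 by a single bond and to C5 by a triple bond. C5 is the end carbon of the chain and carries one hydrogen.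

The other molecule, `[CH:1]#[C:6]C(=O)N(C)C`, is a terminal alkyne with the triple bond C6-C1. C1 is the end carbon and carries one hydrogen. C6 carries the carbonyl carbon of a dimethylamide group, whose nitrogen bears two methyl groups.

The product, `CN(C)C(=O)[c:6]1[cH:5][n:9][n:7](-c2ccccc2)[cH:1]1`, has a new ring of five atoms: C1, C6, C5, N9 and N7. The triple bonds C5-N9 and C6-C1 of the two starting molecules are now bonds of that ring, and the formal charges are gone. In the ring, C5 and C1 each bear one hydrogen, C6 bears the dimethylamide group, N7 bears the phenyl ring, and N9 bears nothing beyond its two ring neighbours.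

The geometries come from B3LYP-D3(BJ)/def2-SVP; the barriers, electronic energies in the gas phase, count from the separated molecules.

From B3LYP-D3(BJ)/def2-SVP to B3LYP-D3(BJ)/def2-TZVP this step's barrier goes from 2.6 kcal/mol to 4.4 kcal/mol: by +1.8 kcal/mol.

Of its class 112 steps are computed alike: for them that move has a median of +2.5 kcal/mol, and eight of ten lie between +2.0 kcal/mol and +3.6 kcal/mol: this step lies under the lower end of that span.

What carries over to a next step computed alike is the barrier at B3LYP-D3(BJ)/def2-SVP plus the class's median, with an allowance of 1.1 kcal/mol, as an estimate of the barrier at B3LYP-D3(BJ)/def2-TZVP: the sum lay that near in eight of ten or more of the steps counted.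

Taken as it is, this step's barrier at B3LYP-D3(BJ)/def2-SVP misses the one at B3LYP-D3(BJ)/def2-TZVP by 1.8 kcal/mol; the class's median added gives a sum of 5.1 kcal/mol, 0.7 kcal/mol away: within the allowance; the allowance is the greater distance from the median to an end of the span, so a step past the end nearer the median may still lie within it.

This step does not belong to the 112 steps counted.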